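Which bonds have to be broken and which made in `C[C@@:8]1(C(F)(F)F)[CH2:1][O:5][C:6]1=O>>C[C:8](C(F)(F)F)=[CH2:1].O=[C:6]=[O:5]`?

The step drawn here, read from left to right, is a loss of carbon dioxide from a beta-lactone ([2+2] cycloreversion to an alkene).

What stands on the left? One molecule, `C[C@@:8]1(C(F)(F)F)[CH2:1][O:5][C:6]1=O`, with a four-membered ring of three carbons and one oxygen. The ring runs C8, C1, O5, C6 and closes on C8. C6 carries the carbonyl oxygen.

What stands on the right? Two separate molecules: the alkene `C=C(C)C(F)(F)F` and carbon dioxide `O=C=O`.

Which bonds are gone? C8-C6 breaks and C1-O5 breaks. These two are opposite edges of the ring, and losing both divides the molecule into two pieces: C8 and C1 in one, C6 and O5 in the other.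

Which bonds are new? The right side joins no pair of atoms that was apart on the left. C8-C1 rises to a double bond, the one of the alkene. O5-C6 rises to a double bond, and C6 becomes the central carbon of carbon dioxide, with O5 as one of its two oxygens.

What sits at the reacting atoms? C8 bears a methyl group and a trifluoromethyl group, and it is the one stereocentre drawn on the left; the right side has none. C1 is a methylene carbon, and it becomes the methylene end of the alkene.

Geometries, harmonic frequencies and energies are all computed at B3LYP-D3(BJ)/def2-SVP in the gas phase; in this class one molecule becomes two; each reaction energy is the difference between the separate, relaxed molecules of the two sides: what the product side has, less what the reactant side has; each species counts as an ideal gas at 1 atm, 298.15 K.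

This step's reaction energy is -12.4 kcal/mol in electronic energy and -26.6 kcal/mol in free energy: a correction of -14.2 kcal/mol.

The entropy term alone comes to -12.1 kcal/mol: two molecules move and turn freely where one did, and what was vibration is now free motion; the rest of the correction, -2.1 kcal/mol, is zero-point energy and thermal enthalpy.

Taking every class together, over 8,144 computed steps in which one molecule becomes two, none larger than 24 non-hydrogen atoms, the corrections centre on a median of -15.1 kcal/mol, with four in five between -17.1 kcal/mol and -13.3 kcal/mol; so a step of no known class is estimated by its electronic reaction energy less 15.1 kcal/mol, with 2.0 kcal/mol as the margin. The margin is too narrow for some kinds of splitting, though, which take off about 18 kcal/mol.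

Narrowed to this class (172 counted steps) the median correction is -13.4 kcal/mol and four in five fall between -14.3 kcal/mol and -13.1 kcal/mol; this step's own correction lies inside that range.

The class's rule gives a further step's reaction energy in free energy as its electronic reaction energy less 13.4 kcal/mol, give or take 0.9 kcal/mol (how far that range reaches from its median); such a margin covers the correction alone and says nothing of how accurate either reaction energy is.

Here the rule by the count of molecules yields -27.5 kcal/mol and the calculation -26.6 kcal/mol: a gap of 0.9 kcal/mol, inside that rule's margin of 2.0 kcal/mol.

The class's rule on this step: -12.4 kcal/mol less 13.4 kcal/mol gives -25.8 kcal/mol, 0.8 kcal/mol from the computed -26.6 kcal/mol, inside the class's margin of 0.9 kcal/mol; of the two the class's rule lands nearer.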